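Let us put the step on the board: `C/[N:6]=[C:7](\C(F)(F)F)[O:5][c:9]1cccc(-c2ncco2)c1>>C[N:6]([C:7](C(F)(F)F)=[O:5])[c:9]1cccc(-c2ncco2)c1`. The forecaster thought of C9 as the site of attack, with N6 as the nucleophile and O5 as the leaving group. As drawn, from left to right, this step is a Chapman rearrangement.

Let us read the drawing slowly. On the left, C9 of the benzene ring is bonded to O5, O5 is bonded to C7, and C7 carries the trifluoromethyl group and a double bond to N6, which bears a methyl group. On the right, N6 is bonded to C9, to C7 and to the methyl group, and C7 has a double bond to O5. The oxazolyl ring stands meta to C9 on both sides. So the C9-N6 bond forms, the C9-O5 bond breaks, O5-C7 rises to a double bond and C7-N6 drops to a single bond.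

Now we follow the forecaster's chain of thought. The forecaster pictured N6 and O5 both tethered through C7 and reaching C9 in one cyclic arrangement. It reasoned that the arene would be badly disturbed at C9 during the passage. The forecaster argued that the trifluoromethyl group on C7 would weaken N6 as a nucleophile. The forecaster expected the oxazolyl group to be a mild acceptor, and it reasoned that a meta group could offer no direct help to negative charge at C9. The forecaster concluded that the cyclic arrangement and the disturbed arene would dominate the barrier.

For the geometry, the forecaster pictured N6 and O5 nearly symmetrically disposed about C9. It reasoned that the forming C9-N6 bond should be somewhat shorter than the departing C9-O5 bond. The forecaster concluded that the transition state should stand roughly midway between reactant and product.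

Two things on the board now need numbers: the height of the climb and the shape of the saddle point. Let us take them one at a time. Unless something else is named, an energy here is a free energy (harmonic, 1 atm) at ωB97X-D/def2-TZVP on geometries from B3LYP-D3(BJ)/def2-SVP in the gas phase and a barrier is counted from the reactant at its lowest located minimum. For this step the calculation gives a 42.1 kcal/mol barrier at ωB97X-D/def2-TZVP//B3LYP-D3(BJ)/def2-SVP in the gas phase, in free energy (harmonic, 1 atm), above the reactant at its lowest located minimum. The blind forecast of 39.0 kcal/mol for the barrier in free energy (harmonic, 1 atm) above the reactant at its lowest located minimum at ωB97X-D/def2-TZVP//B3LYP-D3(BJ)/def2-SVP in the gas phase was 3.1 kcal/mol too low. On the other side of the board we write a -21.3 kcal/mol reaction energy at ωB97X-D/def2-TZVP//B3LYP-D3(BJ)/def2-SVP in the gas phase, in free energy (harmonic, 1 atm), between the reactant and the product, each at its lowest located minimum.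

Now the saddle point itself. It carries a single imaginary frequency of 620i cm-1, and the path has a single stage. C9-N6 makes up 40% of the stretching of the two forming and breaking bonds in the imaginary mode, and C9-O5 makes up 60% of the stretching of the two forming and breaking bonds in the imaginary mode.

We take the bond to nitrogen next. It ends at a C9-N6 distance of 1.43 Å at the product end of the path, and the optimised saddle point has a C9-N6 distance of 1.92 Å at the transition state. The forecast of 1.92 Å for C9-N6 was exactly right, which counts as a hit. The bond to oxygen starts from a C9-O5 distance of 1.39 Å at the reactant end of the path, and the saddle point has a C9-O5 distance of 1.80 Å at the transition state. The forecast of 1.98 Å for C9-O5 was 0.18 Å too long. The guess that the forming C9-N6 bond would be shorter than the departing C9-O5 bond did not hold.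

Lengths are one ruler; let us pick up the other. Charges are IAO charges and bond orders are Wiberg bond orders in the IAO basis, at B3LYP-D3(BJ)/def2-SVP. At C9 we write a C9-N6 bond order of 0.46 at the transition state and a C9-O5 bond order of 0.50. Around C7 we write an O5-C7 bond order of 1.32 and a C7-N6 bond order of 1.58. The charges go up in pairs. O5 carries -0.30 e on O5 at the reactant end of the path and -0.39 e on O5 at the transition state. N6 carries -0.29 e on N6 at the reactant end of the path and -0.23 e on N6 at the transition state.

How far has each bond travelled? C9-N6 has covered 45% of the way to its product bond order, and C9-O5 has covered 48% of the way to its product bond order. On average the two forming and breaking bonds stand at 47% of their change in bond order. The blind forecast that the transition state would be central holds: this is a central transition state.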